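`c1cc(ccc1/C=C/c1c(c[c:4](nn1)[O-:6])C)-n1cncc1.[CH3:5][Br:2]`

The bond to be made is O6-C5 and the bond to be broken is C5-Br2, as the labels show in `c1cc(ccc1/C=C/c1c(c[c:4](nn1)[O-:6])C)-n1cncc1.[CH3:5][Br:2]>>c1cn(cn1)-c1ccc(/C=C/c2c(c[c:4](nn2)[O:6][CH3:5])C)cc1.[Br-:2]`. As drawn, the step is a halide displacement at carbon by an aryloxide. In the substrate, O6 carries the negative formal charge and is bonded to the ring carbon C4; in the bromomethane, C5 is the methyl carbon bonded to Br2. In the products, O6 is bonded to both C4 and C5, and the negative formal charge stands on Br2 as bromide. How high is the barrier of this step? In which kind of energy is it counted, from which zero, and how far apart do the numbers for one saddle point lie?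

Gas-phase electronic energy is meant, counted from the separate molecules, if nothing else is said. OrbMol v2 (a neural network potential) yielded both energies and geometries. For this saddle point, the bare electronic energy assigns the step a barrier that comes to 3.9 kcal/mol above the isolated molecules, in electronic energy. The next kind of energy to place is free energy. In the treatment of low modes after Grimme, the entropy of each vibration lies between that of a harmonic oscillator and that of a free rotor, closer to the rotor the softer the vibration, while zero-point energy and enthalpy stay harmonic. In these terms the step has a barrier that comes to 15.7 kcal/mol above the separate molecules, in free energy (low modes after Grimme, at 298 K and 1 atm). The barrier counted from the isolated molecules rises by 11.8 kcal/mol as free energy takes the place of electronic energy. The path began from a single starting conformer.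

The zero of the count is a separate choice. Two partners can be counted as separated molecules, or from the minimum in which they lie bound as one unit. Read from that minimum, this step has a barrier that comes to 14.3 kcal/mol above the complex of both partners, in electronic energy. From the two partners' complex the electronic barrier is 10.4 kcal/mol higher than from the separate molecules. The same zero, taken in free energy, carries a barrier that comes to 15.6 kcal/mol above the complex of the two partners, in free energy. The potential imitates ωB97M-V in def2-TZVPD.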